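Start from the drawing alone, and trust only that: `C/[CH:9]=[CH:10]\CO.FC(F)(F)[C:3](=[O:1])[O:2][OH:8]>>C[C@@H:9]1[C@H:10](CO)[O:8]1.FC(F)(F)[C:3]([OH:1])=[O:2]`. C9 carries a methyl group and C10 a hydroxymethyl group, and the two carbons are joined by the double bond. On the other partner the peroxide chain runs from O8, which carries H8, through O2 to C3, and C3 bears the carbonyl oxygen O1 and the trifluoromethyl group. The step drawn here, read from left to right, is an epoxidation of an alkene by a peracid (the Prilezhaev reaction). The drawing demands three new bonds, C9-O8, C10-O8 and H8-O1, and two broken ones, O8-H8 and O8-O2. So O8 leaves the peracid for the two alkene carbons and H8 moves to O1.

What should one make of that before any energy is known? The forecaster reasoned that the trifluoromethyl group would make the peracid strongly electrophilic, so the barrier should be low. The forecaster pictured H8 already in contact with O1 in the complex, so H8-O1 should change before O8-H8. The forecaster expected a very reactive oxidant and an electron-rich alkene to give an early transition state. A single stage should carry the path, with one transition state and no intermediate plateau.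

Now to the calculation. The level is B3LYP-D3(BJ)/def2-SVP in the gas phase and the energies are given in electronic energy, unless something else is named; a barrier is counted from the complex of the two partners. The bond orders are of Wiberg's kind, in the IAO basis and the charges are IAO charges.

What do C10-O8 and O8-O2 look like partway up the climb? At 26% of the stretch of the path in which the bonds change the electronic energy at B3LYP-D3(BJ)/def2-SVP in the gas phase is 16.1 kcal/mol above the complex of the two partners, with C9-O8 at 2.39 Å (bond order 0.17), C10-O8 at 2.13 Å (0.22), H8-O1 at 1.76 Å (0.10), O8-H8 at 1.00 Å (0.76), O8-O2 at 1.74 Å (0.62).

Where does the transition state lie? The transition state lies at 32% of the stretch of the path in which the bonds change. The blind forecast that the transition state would be early holds: judged by how far the bond changes have come, the transition state is early. And how high is that saddle point? The calculation finds a barrier of 16.3 kcal/mol in electronic energy above the complex of the two partners at B3LYP-D3(BJ)/def2-SVP in the gas phase. Beside it stands a barrier of 23.7 kcal/mol in electronic energy above the complex of the two partners at ωB97M-V/def2-TZVP//B3LYP-D3(BJ)/def2-SVP in the gas phase. For the height, the blind forecast of 12.0 kcal/mol for the barrier in electronic energy above the complex of the two partners at B3LYP-D3(BJ)/def2-SVP in the gas phase came out 4.3 kcal/mol too low.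

Do the bonds change together or one after the other? Along the path O8-O2 changes before H8-O1, and along the path O8-H8 lags behind O8-O2. How far apart do O8-O2 and H8-O1 lie in numbers? O8-O2 reaches half of its change at 36% of the stretch of the path in which the bonds change, and H8-O1 reaches half of its change at 88% of that stretch. And the two bonds at H8, H8-O1 and O8-H8? The blind forecast that H8-O1 would change before O8-H8 along the path does not hold: along the path H8-O1 and O8-H8 change together.

Past the saddle point, what is left of O8-O2? At 51% of the stretch of the path in which the bonds change the electronic energy at B3LYP-D3(BJ)/def2-SVP in the gas phase is 12.7 kcal/mol above the complex of the two partners, with C9-O8 at 2.14 Å (bond order 0.36), C10-O8 at 1.83 Å (0.51), H8-O1 at 1.69 Å (0.14), O8-H8 at 1.02 Å (0.72), O8-O2 at 2.01 Å (0.30). Finished there? At 51% of that stretch the path is not yet at its end: the energy there lies 74.3 kcal/mol above the minimum at the product end of the path. The calculation gives a reaction energy in electronic energy between the minima at the two ends of the path at B3LYP-D3(BJ)/def2-SVP in the gas phase that comes to -61.6 kcal/mol.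

In how many stages do the bonds change, then? The blind forecast that the path would run in one stage holds: along the path the bonds change in one stage.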